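Read from the drawn step `c1(N)nc(N)c(Cc2cc(CC)[c:8](c(c2)CC)[O-:5])cc1.[CH3:6][Cl:9]>>Nc1ccc(c(n1)N)Cc1cc([c:8](c(c1)CC)[O:5][CH3:6])CC.[Cl-:9]`, the negatively charged oxygen O5 of the substrate sits on the ring carbon C8, and both ring carbons next to C8 carry an ethyl group. In the chloromethane, C6 bears three hydrogens and the chlorine Cl9. One bond forms, O5-C6, and one breaks, C6-Cl9. In the products the oxygen O5 is bonded to both C8 and C6 and bears no charge, and Cl9 stands alone as chloride. The change drawn is a substitution of halide by an aryloxide. The drawn structures leave open how high the saddle point between the two sides stands. Which number is meant by its barrier, once the kind of energy changes? From which zero is that number counted? Throughout, numbers mean gas-phase electronic energy, measured from the separated molecules, unless said otherwise. The neural network potential OrbMol v2 produced the geometries and energies. For the step as drawn the calculation arrives at a barrier that comes to 6.8 kcal/mol in electronic energy above the isolated molecules. The next kind of energy on hand is free energy, with its treatment of low modes after Grimme. In that treatment each vibration's entropy lies between that of a harmonic oscillator and that of a free rotor, the softer vibrations lying closer to the rotor, while zero-point energy and enthalpy stay harmonic. In free energy the saddle point carries a barrier that comes to 18.7 kcal/mol in free energy (1 atm, 298 K, low modes treated after Grimme) above the separated molecules. The barrier measured from the separate molecules grows by 11.9 kcal/mol as free energy replaces electronic energy. A second question concerns the zero. From where is the barrier counted? The same saddle point also carries a barrier that comes to 16.3 kcal/mol in electronic energy above the partners' complex. Counting from the partners' complex instead of the isolated molecules puts 9.5 kcal/mol on the electronic barrier. In free energy the same saddle point carries a barrier that comes to 18.3 kcal/mol in free energy above the two partners' complex. The path started from one initial conformer. The potential mimics ωB97M-V/def2-TZVPD.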